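The forecaster could see the two drawn molecules, the list of bonds that change, and the level and medium at which a barrier was asked for; it saw no geometry, no energy and no charge. The whole step reads `Br[c:8]1[cH:3][cH:2]o[cH:4]1.CC(=[O+]\[B-](F)(F)F)/[CH:1]=[CH:6]/Cl>>C/C(=[O+]\[B-](F)(F)F)[C@@H:1]1[C@@H:4]2O[C@@H:2]([CH:3]=[C:8]2Br)[C@H:6]1Cl`. Partner A is `Br[c:8]1[cH:3][cH:2]o[cH:4]1`, which bears C2, C3, C4 and C8, and partner B is `CC(/[CH:1]=[CH:6]/Cl)=[O+]\[B-](F)(F)F`, which bears C1 and C6. As drawn, partner A is a five-membered ring holding one oxygen atom, with bromine on C8. Partner B carries chlorine on C6 and a carbonyl oxygen bound to a trifluoroborane unit next to C1. Two new bonds are drawn in the product: C2-C6 forms and C4-C1 forms, and the reacting atoms make a ring of six atoms at the saddle point, in the exo arrangement, with the carbonyl group s-cis to the C1-C6 double bond and with boron anti.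

The forecaster reasoned that the boron on the carbonyl oxygen would make C6 the most electrophilic carbon of partner B, and that the chlorine there would add to this. It reasoned that bromine on C8 would draw density from the neighbouring C4, so that C2 should be the more nucleophilic end of partner A; this ranking is probably mistaken, as lone-pair donation from bromine usually favours C4. From this pairing the forecaster expected a very uneven closure, with the contact between C2 and C6 expected to be close to bonding distance and the one between C4 and C1 expected to remain long. The forecaster argued that the boron should pull the accepting orbital of partner B down sharply, so that the climb from the preformed complex should be small. The forecaster judged that a saddle point with one bond incomplete and the other scarcely started would look like the reactants, and it guessed an early one.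

The geometry comes first. The optimised saddle point has C2-C6 at 1.86 Å at the transition state. The forecast of 2.05 Å for C2-C6 is 0.19 Å longer than the calculated value. The other new contact appears as C4-C1 at 2.75 Å. For this distance, the forecast of 2.70 Å for C4-C1 is 0.05 Å shorter than the calculated value and counts as a hit. At the far end of the path the calculation finds C2-C6 at 1.56 Å at the product end of the path and C4-C1 at 1.59 Å.

How far each bond has come is a matter of bond orders; by bond order is meant the Wiberg bond order in the IAO basis, by charge the IAO charge, at B3LYP-D3(BJ)/def2-SVP. On that scale C2-C6 has covered 61% of the way to its product bond order at the transition state, while C4-C1 has covered 14% of the way to its product bond order. Across the pair, the two forming bonds have made 38% of their change in bond order on average. Regarding the position of the saddle point along the path, the blind forecast that the transition state would be early holds: this is an early transition state. The movement of charge between the molecules is also available: partner A has given up 0.41 e of charge at the transition state.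

The height of the saddle point remains. As a convention, energies are given in enthalpy at ωB97M-V/def2-TZVP//B3LYP-D3(BJ)/def2-SVP in the gas phase, unless something else is named, and a barrier is counted from the complex of the two partners. The same fixed geometries were evaluated with several functionals: with the saddle point and the minima on both sides kept as optimised at B3LYP-D3(BJ)/def2-SVP, the barrier in enthalpy above the complex of the two partners in the gas phase comes to 17.0 kcal/mol at B3LYP-D3(BJ)/def2-SVP, 17.4 kcal/mol at M06-2X/6-31G(d), 13.6 kcal/mol at PBE0-D3(BJ)/def2-SVP, 14.6 kcal/mol at PBE0-D3(BJ)/def2-TZVP and 19.1 kcal/mol at ωB97M-V/def2-TZVP. The step as a whole has a reaction energy in enthalpy between the minima at the two ends of the path at ωB97M-V/def2-TZVP//B3LYP-D3(BJ)/def2-SVP in the gas phase that comes to -5.1 kcal/mol. The reference value for the climb is a 19.1 kcal/mol barrier in enthalpy above the complex of the two partners at ωB97M-V/def2-TZVP//B3LYP-D3(BJ)/def2-SVP in the gas phase. The blind forecast of 12.0 kcal/mol for the barrier in enthalpy above the complex of the two partners at ωB97M-V/def2-TZVP//B3LYP-D3(BJ)/def2-SVP in the gas phase lies 7.1 kcal/mol under the calculated value.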